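Question: what does the step `C[C@H:5]1[CH:3]=[C:4](c2cc(F)cc(F)c2)[CH2:9][N:8]=[N:6]1>>C/[CH:5]=[CH:3]/[C:4](c1cc(F)cc(F)c1)=[CH2:9].[N:8]#[N:6]` do to its six-membered ring, and how high is the barrier of that step?

Answer: C5 carries a methyl group and one hydrogen, and it is a stereocentre as drawn. It is bonded to N6 on one side and to C3 on the other. C3 carries one hydrogen and is double-bonded to C4. C4 carries the aryl group, a phenyl ring with two fluorine atoms, each meta to the carbon attached to C4. C9 is a methylene group between C4 and N8. N8 and N6 are joined by a double bond and carry no hydrogen or other group. Counting round the ring gives six atoms: four carbons and two adjacent nitrogens. Each nitrogen holds one bond to carbon, and each of these two carbons is attached to one end of the C3-C4 double bond.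

The two sides of the arrow show what changes. The right side holds two molecules, dinitrogen and an open chain of four carbons, so the ring is gone. C5-N6 breaks and C9-N8 breaks, and no bond forms between atoms that were unbonded. The other changes are changes of bond order. N8-N6 rises to a triple bond, and this pair of atoms leaves as dinitrogen. C5-C3 rises to a double bond, C4-C9 rises to a double bond, and C3-C4 drops to a single bond. The chain is a diene: C5 bears the methyl group at one end, C9 is a terminal methylene at the other, and the aryl group stays on C4. As drawn, the methyl group and C4 stand trans across C5-C3, and C5 is no longer a stereocentre. The aryl ring and the methyl group lose no bond in this step.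

No structure was relaxed in a solvent: each number there rests on single points at the gas-phase geometries and is set against the gas phase; energies are electronic, at B3LYP-D3(BJ)/def2-SVP, the barrier counted from the minimum at the reactant end of the path; 0.5 kcal/mol or less counts as about the same. The calculation finds a barrier of 8.8 kcal/mol in the gas phase. The conductor-like model raises the barrier by 1.9 kcal/mol in acetonitrile and raises it by 1.0 kcal/mol in toluene. SMD raises the barrier by 2.5 kcal/mol in acetonitrile and raises it by 1.3 kcal/mol in toluene. The two continuum models part most for acetonitrile: SMD gives a barrier 0.6 kcal/mol higher than the conductor-like model. By charge is meant the IAO charge. The labelled atoms are, as drawn, the carbons C5, C3, C4 and C9 and the nitrogens N6 and N8: C5-N6 and C9-N8 break, C5-C3 and C4-C9 rise to double bonds, N8-N6 rises to a triple bond, and C3-C4 drops to a single bond. At the transition state the labelled atoms bear about as much charge, signs aside, as at the reactant end of the path: within 0.10 e. Of every 100 of the 8,461 steps computed alike whose labelled atoms bear about as much charge, signs aside, at the transition state, within 0.10 e, acetonitrile in the conductor-like model lowers the barrier in 54, leaves it about the same in 33 and raises it in 13: this step is one of the 13 with the higher barrier; in SMD acetonitrile raises this step's barrier.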